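How high is the barrier of this step, and does "the barrier" mean just one number?

Start with the drawing: `COc1ccccc1[C:5]#[C:7][CH2:2][O:6][S@:3](C)=O>>COc1ccccc1[C:5](=[C:7]=[CH2:2])[S@@:3](C)(=O)=[O:6]`. On the left, C5 carries an aryl ring with an ortho methoxy group and is triple-bonded to C7. C7 is joined to the methylene carbon C2, and C2 holds O6. O6 is bonded to S3, which carries a methyl group and a second oxygen. On the right, S3 stands on C5, O6 is bonded to S3 alone, and C5, C7 and C2 make up an allene. So C5-S3 forms and C2-O6 breaks.

As drawn, from left to right, this step is a [2,3] rearrangement of a propargyl sulfinate to an allenyl sulfone.

One would expect a price to be paid, since the triple bond would have to bend and the sulfinate would have to take up an envelope shape. The forecaster reasoned that bond breaking and bond making should be well synchronised. It reasoned that the sulfur lone pair should be a good nucleophile toward the alkyne end. It thought that the aryl group on C5 should help a little by spreading the developing charge.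

The forecaster argued that turning a sulfinate ester into a sulfone should be strongly favourable, because the sulfur-oxygen double bond gained should be much stronger than the single bond lost. It assumed that the carbon-sulfur bond formed should be comparable to the carbon-oxygen bond broken. It expected the change from alkyne to allene to cost something, and it expected aryl conjugation to offset part of that cost. The step as a whole should then run clearly downhill.

First the convention: barriers are counted from the reactant at its lowest located minimum; unless something else is named they are given in electronic energy, in the gas phase, at ωB97M-V/def2-TZVP//B3LYP-D3(BJ)/def2-SVP. The calculation finds a barrier in electronic energy above the reactant at its lowest located minimum at ωB97M-V/def2-TZVP//B3LYP-D3(BJ)/def2-SVP in the gas phase that comes to 33.6 kcal/mol. The blind forecast of 27.0 kcal/mol for the barrier in electronic energy above the reactant at its lowest located minimum at ωB97M-V/def2-TZVP//B3LYP-D3(BJ)/def2-SVP in the gas phase lies 6.6 kcal/mol under the calculated value.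

The count can also start at the minimum at the reactant end of the path. From that point the climb comes out as a barrier in electronic energy above the minimum at the reactant end of the path at ωB97M-V/def2-TZVP//B3LYP-D3(BJ)/def2-SVP in the gas phase that comes to 33.4 kcal/mol.

Now keep the geometries and change the level. Side by side, the barrier in electronic energy above the reactant at its lowest located minimum in the gas phase, always with the saddle point and the minima on both sides as optimised at B3LYP-D3(BJ)/def2-SVP, comes to 34.5 kcal/mol at B3LYP-D3(BJ)/def2-SVP, 38.9 kcal/mol at M06-2X/6-311+G(d,p), 34.0 kcal/mol at ωB97X-D/def2-TZVP and 33.6 kcal/mol at ωB97M-V/def2-TZVP. Going from B3LYP-D3(BJ)/def2-SVP to M06-2X/6-311+G(d,p)//B3LYP-D3(BJ)/def2-SVP, in electronic energy in the gas phase, raises the barrier, counted from the reactant at its lowest located minimum, by 4.4 kcal/mol. Next, going from B3LYP-D3(BJ)/def2-SVP to ωB97X-D/def2-TZVP//B3LYP-D3(BJ)/def2-SVP, in electronic energy in the gas phase, moves the barrier, counted from the reactant at its lowest located minimum, by 0.5 kcal/mol, which counts as about the same.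

The last thing to vary is the medium. Going from the gas phase to a conductor-like polarizable continuum model of acetonitrile at B3LYP-D3(BJ)/def2-SVP, in electronic energy, lowers the barrier, counted from the reactant at its lowest located minimum, by 2.1 kcal/mol, and going from the gas phase to the SMD (solvation model based on density) continuum model of acetonitrile at B3LYP-D3(BJ)/def2-SVP, in electronic energy, lowers the barrier, counted from the reactant at its lowest located minimum, by 1.7 kcal/mol. With the same two models on the other solvent, going from the gas phase to a conductor-like polarizable continuum model of toluene at B3LYP-D3(BJ)/def2-SVP, in electronic energy, lowers the barrier, counted from the reactant at its lowest located minimum, by 1.1 kcal/mol, and going from the gas phase to the SMD (solvation model based on density) continuum model of toluene at B3LYP-D3(BJ)/def2-SVP, in electronic energy, moves the barrier, counted from the reactant at its lowest located minimum, by 0.5 kcal/mol, which counts as about the same.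

Where does the step lead? The path ends with a -11.3 kcal/mol reaction energy in electronic energy between the minima at the two ends of the path at ωB97M-V/def2-TZVP//B3LYP-D3(BJ)/def2-SVP in the gas phase. The geometry's own level yields a 1.3 kcal/mol reaction energy in electronic energy between the minima at the two ends of the path at B3LYP-D3(BJ)/def2-SVP in the gas phase. The two sides show a -11.0 kcal/mol reaction energy in electronic energy between the separate, relaxed molecules of the two sides at ωB97M-V/def2-TZVP//B3LYP-D3(BJ)/def2-SVP in the gas phase. The blind forecast of -24.0 kcal/mol for the reaction energy in electronic energy between the separate, relaxed molecules of the two sides at ωB97M-V/def2-TZVP//B3LYP-D3(BJ)/def2-SVP in the gas phase lies 13.0 kcal/mol under the calculated value.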